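Look first at what is drawn, and you can already say which atoms will be busy. The reactant `c1c[cH:11][c:7](C2CC2)[cH:4][c:2]1[O:3][CH2:8][CH:5]=[CH2:1]` is a benzene ring that carries an allyloxy group on C2 and a cyclopropyl group on C7. Between these two ring carbons sits C4, which bears only a hydrogen. The oxygen O3 is joined to the methylene carbon C8, C8 to C5, and C5 to the terminal alkene carbon C1. In the product `C1=C[CH:11]=[C:7](C2CC2)[C@@H:4]([CH2:1][CH:5]=[CH2:8])[C:2]1=[O:3]` the allyl chain hangs on C4.

What has to happen? C4-C1 forms. O3-C8 breaks. C2-O3 rises to a double bond, and so the oxygen ends as a carbonyl oxygen. C8-C5 rises to a double bond, while C5-C1 drops to a single bond. The six atoms C1, C5, C8, O3, C2 and C4 make the ring at the saddle point, and its shape is a boat. C7 and C11 lie outside that ring.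

What would you say with the structures alone? The forecaster reasoned that the product has given up the ring's special stabilisation and received a carbonyl group in return. It expected the dienone to lie slightly above the ether for that reason. The cyclopropyl group should, in the forecaster's view, change either energy only slightly. For the barrier, the forecaster assumed that a chair is normally the easier arrangement of such a six-membered array. It expected the boat to cost several units above the chair value that it had in mind.

Now you need a convention before any energy is named: what follows is electronic energy at ωB97M-V/def2-TZVP on geometries from B3LYP-D3(BJ)/def2-SVP in the gas phase wherever nothing else is named, with each barrier counted from the reactant at its lowest located minimum. How high is the climb? For this boat saddle point the calculation gives a 44.5 kcal/mol barrier in electronic energy above the reactant at its lowest located minimum at ωB97M-V/def2-TZVP//B3LYP-D3(BJ)/def2-SVP in the gas phase. On the height of the climb, the blind forecast of 36.5 kcal/mol for the barrier in electronic energy above the reactant at its lowest located minimum at ωB97M-V/def2-TZVP//B3LYP-D3(BJ)/def2-SVP in the gas phase came out 8.0 kcal/mol too low. The other side of the step comes with a reaction energy in electronic energy between the separate, relaxed molecules of the two sides at ωB97M-V/def2-TZVP//B3LYP-D3(BJ)/def2-SVP in the gas phase that comes to 9.6 kcal/mol. The blind forecast of 2.0 kcal/mol for the reaction energy in electronic energy between the separate, relaxed molecules of the two sides at ωB97M-V/def2-TZVP//B3LYP-D3(BJ)/def2-SVP in the gas phase came out 7.6 kcal/mol too low.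

Is that the only number for this saddle point? Change the starting point, and you get a 43.8 kcal/mol barrier in electronic energy above the minimum at the reactant end of the path at ωB97M-V/def2-TZVP//B3LYP-D3(BJ)/def2-SVP in the gas phase.

Next change the level. You then find that keeping the structures of the saddle point and of the minima on both sides as B3LYP-D3(BJ)/def2-SVP gave them, the barrier in electronic energy above the reactant at its lowest located minimum in the gas phase is 37.4 kcal/mol at B3LYP-D3(BJ)/def2-SVP, 46.5 kcal/mol at M06-2X/6-31G(d), 42.3 kcal/mol at ωB97X-D/6-311+G(d,p), 45.9 kcal/mol at ωB97X-D/def2-SVP and 44.5 kcal/mol at ωB97M-V/def2-TZVP. Against the geometry's own level, going from B3LYP-D3(BJ)/def2-SVP to M06-2X/6-31G(d)//B3LYP-D3(BJ)/def2-SVP, in electronic energy in the gas phase, raises the barrier, counted from the reactant at its lowest located minimum, by 9.1 kcal/mol. Likewise, going from B3LYP-D3(BJ)/def2-SVP to ωB97X-D/def2-SVP//B3LYP-D3(BJ)/def2-SVP, in electronic energy in the gas phase, raises the barrier, counted from the reactant at its lowest located minimum, by 8.4 kcal/mol. With the third of these levels, going from B3LYP-D3(BJ)/def2-SVP to ωB97X-D/6-311+G(d,p)//B3LYP-D3(BJ)/def2-SVP, in electronic energy in the gas phase, raises the barrier, counted from the reactant at its lowest located minimum, by 4.8 kcal/mol.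

And the medium? For acetonitrile, going from the gas phase to a conductor-like polarizable continuum model of acetonitrile at B3LYP-D3(BJ)/def2-SVP, in electronic energy, lowers the barrier, counted from the reactant at its lowest located minimum, by 2.1 kcal/mol, and going from the gas phase to the SMD (solvation model based on density) continuum model of acetonitrile at B3LYP-D3(BJ)/def2-SVP, in electronic energy, lowers the barrier, counted from the reactant at its lowest located minimum, by 1.4 kcal/mol. For toluene, going from the gas phase to a conductor-like polarizable continuum model of toluene at B3LYP-D3(BJ)/def2-SVP, in electronic energy, lowers the barrier, counted from the reactant at its lowest located minimum, by 1.1 kcal/mol, and going from the gas phase to the SMD (solvation model based on density) continuum model of toluene at B3LYP-D3(BJ)/def2-SVP, in electronic energy, moves the barrier, counted from the reactant at its lowest located minimum, by 0.7 kcal/mol, which counts as about the same.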